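Read the drawn reaction for what sits on or next to its reacting atoms: `C[C:8]1=[CH:2][CH:4]=[CH:1]C1.N#C[C:9]#[CH:7]>>C[C@:8]12C[C@H:1]([CH:4]=[CH:2]1)[CH:7]=[C:9]2C#N`. The step drawn here, read from left to right, is a Diels-Alder reaction with an alkyne as the dienophile.

The diene is a five-membered carbon ring with a methyl group directly on C8, one end of the diene. C8 is double-bonded to C2, C2 is joined by a single bond to C4, and C4 is double-bonded to C1, the other end of the diene, which bears a hydrogen. C2 and C4, the inner diene carbons, each bear one hydrogen too. The ring is closed by a methylene carbon between C1 and C8, so both ends of the diene have that methylene group as a neighbour.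

The alkyne is a short chain: a triple bond links C7, which bears a hydrogen, to C9, which bears a cyano group.

As drawn, the end with the methyl group meets the end with the cyano group: C8-C9 forms. At the other end, the two carbons that bear hydrogens are joined: C1-C7 forms. In the same step, C8-C2 and C4-C1 each drop to a single bond, C2-C4 rises to a double bond, and C9-C7 drops to a double bond.

The product holds a new ring through C8, C9, C7, C1, C4 and C2, and the methylene carbon now bridges C8 and C1. C8 now has four carbon neighbours, one of them the methyl group, and the cyano group stands on C9, at one end of a ring double bond.

In this class two molecules meet at the saddle point; level, geometries and harmonic frequencies: B3LYP-D3(BJ)/def2-SVP, gas phase; both barriers count from the separated molecules. Added here is the change in zero-point energy, the energy that a molecule's vibrations keep even at absolute zero. The barrier goes from 7.1 kcal/mol in electronic energy to 8.5 kcal/mol with zero-point energy: by +1.4 kcal/mol. 78 reactions of the class are counted: their median correction is +1.0 kcal/mol, and four of five run from +0.6 kcal/mol to +1.2 kcal/mol. A margin of 0.4 kcal/mol around the electronic barrier plus 1.0 kcal/mol took in at least four in five of these reactions: keep it for a further reaction. 7.1 kcal/mol plus 1.0 kcal/mol makes 8.1 kcal/mol; computed: 8.5 kcal/mol; the gap, 0.4 kcal/mol, lies inside the margin. B3LYP-D3(BJ)/def2-SVP puts this step's electronic barrier too low: on the same geometries ωB97M-V/def2-TZVP gives 15.7 kcal/mol.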